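How high is the barrier of this step, and how far do the two moving protons stand from their partners at the transition state?

Let us begin with what the forecaster could see, and what it could not. It had the drawn structures, the bonds that change and the question. It had no energy, no length and no bond order from the calculation. Here is the reaction it looked at: `COc1nc2ccc(C)cc2cc1C[N@H+:3](Cc1cccs1)[C@:7](Oc1ccccc1)(OC(C)(C)C)[O-:11].[nH:4]1cccc[c:10]1=[O:2]>>n1c2c(cc(C)cc2)cc(C[N:3](Cc2cccs2)[C@:7](OC(C)(C)C)([OH:11])Oc2ccccc2)c1OC.[OH:2][c:10]1[n:4]cccc1`

The drawing shows a proton relay by way of 2-pyridone which converts a zwitterionic tetrahedral adduct into the neutral form.

Read the left side slowly. C7 carries O11, a phenoxy oxygen, a tert-butoxy oxygen and N3. O11 bears a formal negative charge. N3 bears a formal positive charge and holds H3, a thiophene ring on a methylene, and a quinoline ring on a methylene. The second molecule is a six-membered ring in which N4 holds H4 and C10 carries O2 as a carbonyl group. Two bonds form, O11-H4 and H3-O2. Two bonds break, N3-H3 and N4-H4. On the right side the adduct is neutral, and the pyridone has become hydroxypyridine.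

The forecaster judged the charge-separated adduct to be badly unstabilised. It reasoned that O11 should be a very strong base and N3 a markedly acidic centre. It expected charge neutralisation to supply a large driving force. It also expected that gain to offset what the pyridone gives up. The barrier, it reasoned, should be mostly the cost of compressing the ring and moving the two protons in a coordinated way.

For the lengths, the forecaster reasoned that the two transfers should be concerted but asynchronous. It thought the alkoxide oxygen would be the strongest driving partner, so H4 should move first. It expected H4 to sit almost fully on O11 at the saddle point. The forecaster pictured that structure as an ammonium and pyridonate ion pair. Given the strongly basic pyridonate oxygen and the acidic ammonium, H3 should be roughly in flight and somewhat nearer to O2.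

Now to the calculation behind the answer.

A neural network potential named OrbMol v2 supplied structures and energies.

The measure is gas-phase electronic energy, from the minimum on the reactant side, unless noted; at the start of the path the molecules lie together as a single complex.

This relay costs a barrier that comes to 5.5 kcal/mol. The path was traced from one initial conformer.

The blind guess of 3.5 kcal/mol for the barrier proved 2.0 kcal/mol too low.

The step as a whole has a -2.6 kcal/mol reaction energy from one end of the path to the other, the products staying together as one complex.

Next come the geometries. In the reactant the two protons are bonded to nitrogen, with N3-H3 at 1.05 Å at the path's reactant end and N4-H4 at 1.05 Å at the path's start. At the transition state the proton from the pyridone shows N4-H4 of length 1.38 Å in the transition structure and O11-H4 at 1.13 Å at the saddle point.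

The guess of 1.08 Å for O11-H4 ended up 0.05 Å too short.

The product has O11-H4 at 0.99 Å in the path's last minimum and H3-O2 at 1.00 Å at the product end of the path.

Bond orders are of Wiberg's kind, by GFN2-xTB. For the proton from the pyridone, the saddle point has O11-H4 with a bond order of 0.53 at the saddle point and N4-H4 with a bond order of 0.33. The carbon-oxygen bonds at the two reacting oxygens show C7-O11 with a bond order of 1.12 and O2-C10 with a bond order of 1.37. The proton from the ammonium centre has N3-H3 with a bond order of 0.64 and H3-O2 with a bond order of 0.24.

That leaves its distances in the same picture, N3-H3 at 1.12 Å in the transition state and H3-O2 at 1.42 Å at the saddle point. The guess that H3 would be nearer to O2 did not hold, as it is still nearer to N3.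

The forecast of 1.30 Å for H3-O2 lay 0.12 Å too short. The potential was fitted to ωB97M-V/def2-TZVPD. The energy of the saddle point was lowered by three tenths of a kcal/mol, a correction fitted to DFT on similar steps.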